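Start with what the drawing puts on and next to the reacting atoms: `[H]/N=[CH:1]\[C:5](C)(C)[NH:2][NH:6]N>>C[C:5](C)=[NH:2].[H]/N=[CH:1]\[NH:6]N`. A carbon-nitrogen bond forms, a carbon-carbon bond breaks, a nitrogen-nitrogen bond breaks and a carbon-nitrogen single bond becomes a double bond: this step and the other members of its class, steps that start from one molecule, taken from a public data set and computed anew, share this pattern of bonds. The class takes in which changing bonds share an atom and leaves out all else in a structure; in size the members go up to 9 non-hydrogen atoms.

What do you see on the left? One open chain, `[H]/N=[CH:1]\[C:5](C)(C)[NH:2][NH:6]N`. Near one end sits C1, a carbon with one hydrogen and a double bond to an imine nitrogen that carries its own hydrogen. C1 is joined to C5, and C5 carries two methyl groups. C5 is also joined to N2, which bears one hydrogen. N2 is joined to N6, which bears one hydrogen as well, and an amino group on N6 ends the chain.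

Which bonds change, then? C5-C1 breaks and N2-N6 breaks, and these two cuts divide the chain. N6-C1 forms, linking the two outer atoms of the stretch C1, C5, N2, N6. C5-N2 rises to a double bond. At the saddle point, these four reacting atoms form a ring of four atoms.

And what do you get? Two molecules: `C[C:5](C)=[NH:2]`, an imine in which C5 bears its two methyl groups and a double bond to N2, and `[H]/N=[CH:1]\[NH:6]N`, in which C1 has N6 as its neighbour in the place of C5.

B3LYP-D3(BJ)/def2-SVP for energies, geometries and harmonic frequencies alike, an ideal gas at 298.15 K and 1 atm; in this class one molecule passes through the saddle point, and barriers count from the minimum at the reactant end of the path. To reach a free energy of activation the electronic barrier is corrected for zero-point energy, for thermal enthalpy and, through minus the temperature times its change, for entropy. This step's barrier is 63.6 kcal/mol in electronic energy and 62.7 kcal/mol in free energy: a correction of -0.9 kcal/mol. The class is counted over 55 steps: their median correction is -2.7 kcal/mol, and four in five of them fall between -4.3 kcal/mol and -1.0 kcal/mol; the step told here lies over that range. For a further step of the class: its electronic barrier less 2.7 kcal/mol, margin 1.7 kcal/mol: enough in at least four of five counted steps. Here: 60.9 kcal/mol with the median correction, 62.7 kcal/mol by the calculation: 1.8 kcal/mol apart, outside the margin.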